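Bonds to make and break in `CC(=O)c1cccc(-[n:8]2[n:3][c:9](C)[o:6][c:2]2=O)c1>>CC(=O)c1cccc([N-:8][N+:3]#[C:9]C)c1.O=[C:2]=[O:6]`: none to make between atoms that were apart, two to break, C9-O6 and N8-C2. As drawn, from left to right, this step is a loss of carbon dioxide from a 1,3,4-oxadiazol-2(3H)-one to a nitrile imine.

The left side is a single molecule, `CC(=O)c1cccc(-[n:8]2[n:3][c:9](C)[o:6][c:2]2=O)c1`. Its core is a five-membered ring of two adjacent nitrogens, two carbons and one oxygen, with a substituted phenyl group on one nitrogen. Going round by label: N8 carries the phenyl group and is bonded to N3 and C2; N3 is double bonded to C9; C9 carries a methyl group and is bonded to O6; O6 closes the ring at C2, and C2 carries a carbonyl oxygen outside the ring. On the phenyl ring an acetyl group stands meta to N8.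

The right side has two molecules. One is `C[C:9]#[N+:3][N-:8]c1cccc(C(C)=O)c1`, an open chain with no five-membered ring left in it. In this chain the methyl group sits on C9, C9-N3 is drawn as a triple bond, N3 has a formal positive charge and N8 a formal negative charge, with the phenyl group on N8. The other is `O=[C:2]=[O:6]`, a neutral linear molecule built from C2, O6 and the carbonyl oxygen of the ring. C2-O6 rises to a double bond, and C2 now has two double bonds and no other neighbour. O6 has lost its link to C9, and C2 its link to N8.

Reaction energies are differences between the separate, relaxed molecules of the two sides; all energies are electronic energies in the gas phase; one set of geometries, optimised at B3LYP-D3(BJ)/def2-SVP, serves both levels. For this step the calculation gives a reaction energy of 39.2 kcal/mol at B3LYP/def2-SVP and of 44.0 kcal/mol at B3LYP-D3(BJ)/def2-SVP; that is a shift of +4.8 kcal/mol. In this class, with 111 steps counted, the median shift is +4.6 kcal/mol, with eight of ten between +3.9 kcal/mol and +5.1 kcal/mol; this step is among those counted and lies inside that span. As to a further step of the class, the estimate of the reaction energy at B3LYP-D3(BJ)/def2-SVP is the value at B3LYP/def2-SVP plus 4.6 kcal/mol, usually to within 0.7 kcal/mol (how far that span reaches from its median); it is the shift's spread that the margin measures: how near either level comes to the true value is another matter. On this step: 39.2 kcal/mol plus 4.6 kcal/mol gives 43.8 kcal/mol, against 44.0 kcal/mol at B3LYP-D3(BJ)/def2-SVP, a gap of 0.2 kcal/mol, inside the margin.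

How often such an estimate holds was counted on some computed cases of the class; for further cases it may hold less often.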